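Let us start with what stands on the board. The reactant `COC[C@H:7]1[CH:5]=[CH:8][CH2:3][S:6]1(=O)=O` is a five-membered ring made of one sulfur and four carbons. S6 carries two oxygens and is bonded to two ring carbons, C7 and C3. C7 bears a hydrogen and the methoxymethyl group, while C3 is a plain methylene. Between them sit C5 and C8, drawn with a double bond.

On the product side we have the diene `[CH2:3]=[CH:8]/[CH:5]=[CH:7]\COC` and the triatomic `O=[S:6]=O`. So C7-S6 breaks and C3-S6 breaks. C7-C5 rises to a double bond, C8-C3 rises to a double bond, and C5-C8 drops to a single bond.

What would one say from the drawing alone? The forecaster pictured a ring cleavage through one transition state, and it reasoned that the sulfur bonds would loosen in the same motion in which the pi system reorganises. One stage was therefore expected. The forecaster argued that the two breaking bonds should differ, since C7 is substituted and C3 is a bare methylene. It reasoned that the substituted carbon would carry developing radical or allylic character better, so C7-S6 should stretch before C3-S6. The transition state was expected to be central, with the sulfur bonds lengthened and the diene partly made. For the height of the climb the forecaster thought of what extrusions of this type usually cost, and it guessed a value on that footing.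

Now we walk the path from the ring toward the fragments. Two conventions before any number goes up. For the energies, unless something else is named, an energy here is an electronic energy at B3LYP-D3(BJ)/def2-SVP in the gas phase, and a barrier is counted from the minimum at the reactant end of the path. For the bonds, by bond order is meant the Wiberg bond order in the IAO basis.

We look at the two bonds to sulfur near the start of the stretch, side by side: at 2% of the stretch of the path in which the bonds change the electronic energy at B3LYP-D3(BJ)/def2-SVP in the gas phase is 3.6 kcal/mol above the minimum at the reactant end of the path, with C7-S6 at 1.92 Å (bond order 0.68), C3-S6 at 1.91 Å (0.70).

Next we ask where the top lies. In the calculation, the transition state comes at 48% of the stretch of the path in which the bonds change. On its position: the blind forecast that the transition state would be central holds: judged by how far the bond changes have come, the transition state is central.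

How do the two sulfur bonds stand relative to each other there? We find that C3-S6 and C7-S6 are about equally far along at the transition state. For the methylene side, C3-S6 is half changed at 43% of the stretch of the path in which the bonds change, and for the substituted side, C7-S6 is half changed at 44% of that stretch. As for the sequence, the blind forecast that C7-S6 would change before C3-S6 along the path does not hold: along the path C3-S6 and C7-S6 change together.

Beyond the top we keep our eyes on the same two distances, now on the way to free sulfur dioxide and the open diene: at 76% of the stretch of the path in which the bonds change the electronic energy at B3LYP-D3(BJ)/def2-SVP in the gas phase is 15.9 kcal/mol above the minimum at the reactant end of the path, with C7-S6 at 2.61 Å (bond order 0.12), C3-S6 at 2.64 Å (0.12).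

What about the form of the profile as a whole? The blind forecast that the path would run in one stage holds: the path has a single stage.

That leaves the height. The path's own top corresponds to a barrier in electronic energy above the minimum at the reactant end of the path at B3LYP-D3(BJ)/def2-SVP in the gas phase that comes to 21.4 kcal/mol. A single-point energy on the same geometries yields a barrier in electronic energy above the minimum at the reactant end of the path at ωB97M-V/def2-TZVP//B3LYP-D3(BJ)/def2-SVP in the gas phase that comes to 37.0 kcal/mol. Concerning the height, the blind forecast of 32.0 kcal/mol for the barrier in electronic energy above the minimum at the reactant end of the path at B3LYP-D3(BJ)/def2-SVP in the gas phase lies 10.6 kcal/mol over the calculated value.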